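Notes to self on this one. Reaction as drawn: `CCC[CH-:3][N+:8](C)(C)[CH2:5][CH3:4]>>CCC[CH2:3][N:8](C)C.[CH2:5]=[CH2:4]`. Left side, one molecule, `CCC[CH-:3][N+:8](C)(C)[CH2:5][CH3:4]`: N8 bears the formal positive charge and two methyl groups, and C3, bonded to it, bears the formal negative charge and a propyl chain. An ethyl group sits on N8 through C5; C4 is its methyl end, and H4 is one of the three hydrogens there. As drawn, from left to right, this step is an alpha',beta elimination of a free ammonium ylide over five centres, the ylide carbon taking the beta hydrogen, giving an alkene and a tertiary amine. The five centres are C3, N8, C5, C4 and H4, bonded in that sequence. Right side, two molecules: the amine `CCC[CH2:3][N:8](C)C` and the alkene `[CH2:5]=[CH2:4]`, which is ethene. Both formal charges are gone on this side. H4-C3 is a new bond, and C3 is now a methylene carbon of a butyl chain. H4-C4 breaks, and C5-N8 breaks. C4-C5 rises to a double bond, with C4 and C5 as the two carbons of the alkene. Geometries, harmonic frequencies and energies are all computed at B3LYP-D3(BJ)/def2-SVP in the gas phase; a reaction energy here is the product side's energy less the reactant side's, taken between the separate, relaxed molecules of the two sides; in this class one molecule becomes two. This step's reaction energy: -39.7 kcal/mol in electronic energy, -42.9 kcal/mol with zero-point energy; the correction is -3.2 kcal/mol. The correction is a change in zero-point energy, the energy that every vibration keeps even at absolute zero: where one molecule splits, some of its vibrations turn into translation and rotation of the two parts, which takes from the product side's zero-point energy. Class aside, over 8,144 computed steps in which one molecule becomes two, none larger than 24 non-hydrogen atoms, the corrections have their median at -3.8 kcal/mol; -5.0 kcal/mol to -2.4 kcal/mol holds four in five; without a class to go by, the estimate is the electronic reaction energy less 3.8 kcal/mol, give or take 1.4 kcal/mol. Counting this class alone, 34 steps give a median correction of -3.4 kcal/mol, four in five between -3.7 kcal/mol and -3.0 kcal/mol; this step's own correction lies inside that range. The reaction energy with zero-point energy of a further step of this class is estimated by its electronic reaction energy less 3.4 kcal/mol, the margin being 0.4 kcal/mol, that range's farthest reach from its median; a margin here is on the correction alone, not on the reaction energy's own accuracy. This step by the coarser rule: -43.5 kcal/mol, against -42.9 kcal/mol from the calculation, a gap of 0.6 kcal/mol, inside that rule's margin of 1.4 kcal/mol. The class's rule yields -39.7 kcal/mol less 3.4 kcal/mol, that is -43.1 kcal/mol, and leaves 0.2 kcal/mol to the computed -42.9 kcal/mol: inside the class's margin of 0.4 kcal/mol; here the class's rule comes nearer.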